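`[CH3:6][OH:9].COC[N:5]=[CH2:1]>>[CH2:6]=[O:9].COC[NH:5][CH3:1]`

`[CH3:6][OH:9].Fc1ccccc1[N:5]=[CH2:1]>>[CH2:6]=[O:9].Fc1ccccc1[NH:5][CH3:1]`

The two reactions shown share their class: either one, taken from left to right as drawn, is an uncatalysed transfer of two hydrogens from an alcohol to an imine.

The single change between the two structures is the group on N5, an atom whose bonds change: a methoxymethyl group in the methoxymethyl member, a 2-fluorophenyl group in the 2-fluorophenyl member. The group stands on N5 on both sides of each reaction. In the methoxymethyl member, N5 is joined to the group's methylene carbon, and the ether oxygen lies two bonds from N5. In the 2-fluorophenyl member, N5 is joined to a ring carbon, and the fluorine, on the neighbouring ring carbon, lies three bonds from N5. The left-hand side of each reaction holds methanol and an imine, with a double bond between N5 and its methylene carbon C1. The right-hand side holds formaldehyde and a secondary amine, in which C1 is a methyl carbon and N5 bears the former H9. The new bonds on the right-hand side are H6-C1 and H9-N5. The bonds H6-C6 and O9-H9 are gone. C6-O9 rises to a double bond, and C1-N5 drops to a single bond.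

Which member has the lower, that is the more negative, reaction energy is said only for differences above 1.0 kcal/mol; the same structures, those optimised in the gas phase, are used in both media; a reaction energy is, for both members, the difference between the separate, relaxed molecules of the two sides, left-hand side subtracted from right-hand side; the level B3LYP-D3(BJ)/def2-SVP and electronic energy are common to the four reaction energies.

In the gas phase the methoxymethyl member shows a reaction energy of -6.1 kcal/mol, the 2-fluorophenyl member one of -10.9 kcal/mol; the 2-fluorophenyl member's reaction energy is the lower of the two, by 4.8 kcal/mol.

The methoxymethyl member's reaction energy in a conductor-like polarizable continuum model of acetonitrile amounts to -5.4 kcal/mol, the 2-fluorophenyl member's to -10.4 kcal/mol; the 2-fluorophenyl member's reaction energy is the lower of the two, by 5.0 kcal/mol.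

Subtracting the methoxymethyl member's reaction energy from the 2-fluorophenyl member's gives the energy of a formal exchange: the 2-fluorophenyl member's reaction forwards, the methoxymethyl member's backwards.

On going from the gas phase to the conductor-like model of acetonitrile the reaction energy of the methoxymethyl member shifts by +0.7 kcal/mol, the one of the 2-fluorophenyl member by +0.5 kcal/mol; the difference reads -4.8 kcal/mol in the gas phase and -5.0 kcal/mol in the conductor-like model of acetonitrile and so changes by 0.2 kcal/mol.

In this class, where 133 pairs of 123 reactions are counted, a pair's difference changes by a median of 0.5 kcal/mol, against 0.6 kcal/mol for a reaction energy alone, both as sizes; in eight pairs out of ten the change is 1.0 kcal/mol or less; a lower member is named in the gas phase in 91 pairs; in the conductor-like model of acetonitrile that member stays lower in 89, gives way in none, and the call is too close in 2; this pair was itself counted.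

Given a further pair from this class, carry the difference in the gas phase over unchanged; eight times out of ten the difference in the conductor-like model of acetonitrile lies within 1.0 kcal/mol of that; the ranking is kept in 89 of 91 ranked pairs; for a single reaction energy the median shift is 0.6 kcal/mol, above the difference's 0.5 kcal/mol yet under two times that; the accuracy of the continuum model is not what these counts test.

This pair: a change of 0.2 kcal/mol in the difference, within the 1.0 kcal/mol that covers eight pairs in ten; the 2-fluorophenyl member stays the lower member, in the gas phase and in the conductor-like model of acetonitrile.

How often such an estimate holds was counted on some computed cases of the class; for further cases it may hold less often.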